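`[Cl:8][C:6][Cl:1].CC(C)(c1ccc(Br)cc1)[C:9]#[CH:4]>>CC(C)(c1ccc(Br)cc1)[C:9]1=[CH:4][C:6]1([Cl:8])[Cl:1]`

`[Cl:8][C:6][Cl:1].CC(C)(c1c(F)c(F)c(F)c(F)c1F)[C:9]#[CH:4]>>CC(C)(c1c(F)c(F)c(F)c(F)c1F)[C:9]1=[CH:4][C:6]1([Cl:8])[Cl:1]`

The pair shown is made of two reactions of a single class: from left to right as drawn, an addition of a singlet carbene to an alkyne (a cyclopropene forms) each time.

The two structures differ at one place: where the 4-bromophenyl member has a benzene ring with a bromine atom opposite its point of attachment, the pentafluorophenyl member has a benzene ring with fluorine on all five remaining ring positions. On the left-hand side of each reaction stand two separate molecules. One is the carbene, in which C6 carries the two chlorine atoms Cl8 and Cl1. The other is a terminal alkyne, with C4 as the end carbon, bearing hydrogen, and C9 as the inner alkyne carbon. On the right-hand side stands one molecule, which contains a three-membered ring. C4, C6 and C9 are the atoms of that ring. In both members, C6-C4 and C6-C9 are new bonds, present on the right-hand side alone. C4-C9, a triple bond on the left-hand side, is a double bond on the right-hand side. As drawn, no bond of the left-hand side is gone. The changed group stands on none of C4, C6 and C9. C9 is bonded to a saturated carbon that carries two methyl groups, and this carbon holds the changed group, so one saturated carbon stands between that group and C9 on both sides of each reaction.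

Neither the level nor the medium changes: each number is a reaction energy at B3LYP-D3(BJ)/def2-SVP in the gas phase; neither kind of energy has structures of its own: structures and harmonic frequencies are those of B3LYP-D3(BJ)/def2-SVP; lower means more negative or less positive, and a lower member is named only where the two differ by more than 1.0 kcal/mol; both reaction energies are defined alike: the difference between the separate, relaxed molecules of the two sides, with the left-hand side subtracted; the zero-point-corrected energy of a molecule is its electronic energy together with what its harmonic vibrations hold at absolute zero. In electronic energy the 4-bromophenyl member shows a reaction energy of -74.1 kcal/mol, the pentafluorophenyl member one of -75.6 kcal/mol; the two differ by 1.5 kcal/mol, with the pentafluorophenyl member the lower. The 4-bromophenyl member's reaction energy in the zero-point-corrected energy amounts to -70.4 kcal/mol, the pentafluorophenyl member's to -72.0 kcal/mol; the pentafluorophenyl member's reaction energy is the lower of the two, by 1.6 kcal/mol. Subtracting the 4-bromophenyl member's reaction energy from the pentafluorophenyl member's gives the energy of a formal exchange: the pentafluorophenyl member's reaction forwards, the 4-bromophenyl member's backwards. The step from electronic energy to the zero-point-corrected energy changes the reaction energy of the 4-bromophenyl member by +3.7 kcal/mol and that of the pentafluorophenyl member by +3.6 kcal/mol: the difference goes from -1.5 kcal/mol to -1.6 kcal/mol, a change of 0.1 kcal/mol. For this class the count runs over 177 pairs, which draw on 135 reactions: this change of the kind of energy shifts a reaction energy by 3.7 kcal/mol and the difference within a pair by 0.1 kcal/mol, median sizes; in eight pairs out of ten the difference changes by at most 0.2 kcal/mol; for the 79 pairs that can be ranked in electronic energy, the ranking in the zero-point-corrected energy is the same in 76, reversed in none and too close to call in 3; this pair was itself counted. Looking ahead to the next pair of this class, carry the difference in electronic energy over unchanged; eight times out of ten the difference in the zero-point-corrected energy lies within 0.2 kcal/mol of that; the ranking is kept in 76 of 79 ranked pairs; one reaction energy alone shifts by 3.7 kcal/mol in the median, at least double the 0.1 kcal/mol of a difference; agreement between the two settings is counted; the accuracy of the harmonic treatment is a separate matter. The rule, applied to this pair, misses by 0.1 kcal/mol, within the 0.2 kcal/mol allowed; the pentafluorophenyl member stays the lower member, in electronic energy and in the zero-point-corrected energy.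

How often such an estimate holds was counted on some computed cases of the class; for further cases it may hold less often.

The electronic reaction energies are better taken from ωB97M-V/def2-TZVP, which on the same geometries gives -67.9 kcal/mol for the 4-bromophenyl member and -69.3 kcal/mol for the pentafluorophenyl member.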